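Let us read the drawing before we touch any energy: `C[N-:7][N+:2]#[C:6]c1ccc(Cl)cc1.CN(C)[C:3]#[N:4]>>CN(C)[c:3]1[n:7](C)[n:2][c:6](-c2ccc(Cl)cc2)[n:4]1`. In the first molecule, N7 carries a methyl group and a formal negative charge, and its neighbour N2 carries a formal positive charge. N2 is triply bonded to C6, and C6 carries a phenyl ring with a chlorine atom in the para position. In the second molecule, C3 carries a dimethylamino group and is triply bonded to N4, which has no substituent at all. Two bonds form, C6-N4 and N7-C3, and the product on the right keeps the methyl group on N7, the dimethylamino group on C3 and the chlorophenyl ring on C6. The drawn product carries a five-membered ring with three nitrogen atoms.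

The step drawn here, read from left to right, is a 1,3-dipolar cycloaddition of a nitrile imine to a cyano group.

How high does the saddle point of this step stand? How far does that height move as we pass from one kind of energy to the next? And where does the step end up?

We need a convention before any number goes on the board: unless something else is named, an energy here is an electronic energy at ωB97M-V/def2-TZVP on geometries from B3LYP-D3(BJ)/def2-SVP in the gas phase and a barrier is counted from the separated molecules. On that footing the calculation finds a barrier that comes to 7.1 kcal/mol above the separated molecules, in electronic energy at ωB97M-V/def2-TZVP//B3LYP-D3(BJ)/def2-SVP in the gas phase. That is our bare electronic energy, and we now walk through the other kinds of energy one at a time.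

Zero-point energy is the next stop, and there we write down a barrier that comes to 7.4 kcal/mol above the separated molecules, in electronic energy with zero-point energy at ωB97M-V/def2-TZVP//B3LYP-D3(BJ)/def2-SVP in the gas phase. At B3LYP-D3(BJ)/def2-SVP in the gas phase, electronic energy with zero-point energy in place of electronic energy moves the barrier, counted from the separated molecules, by 0.3 kcal/mol: the two values count as about the same.

The enthalpy of activation is the difference in enthalpy between the saddle point and the separated molecules, a quantity that carries the vibrational and thermal terms along with the electronic energy. Its value for our step is a barrier that comes to 7.4 kcal/mol above the separated molecules, in enthalpy at ωB97M-V/def2-TZVP//B3LYP-D3(BJ)/def2-SVP in the gas phase.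

Free energy gets the next column on the board. In its harmonic form the step has a barrier that comes to 19.1 kcal/mol above the separated molecules, in free energy (harmonic, 1 atm) at ωB97M-V/def2-TZVP//B3LYP-D3(BJ)/def2-SVP in the gas phase. At B3LYP-D3(BJ)/def2-SVP in the gas phase, free energy (harmonic, 1 atm) in place of electronic energy raises the barrier, counted from the separated molecules, by 12.0 kcal/mol.

The low modes are the next item for us to treat. Their treatment leaves us with a barrier that comes to 20.5 kcal/mol above the separated molecules, in free energy (low modes after Grimme, 1 atm) at ωB97M-V/def2-TZVP//B3LYP-D3(BJ)/def2-SVP in the gas phase.

The standard state comes last on our list. Going to the molar standard state, we write down a barrier that comes to 17.2 kcal/mol above the separated molecules, in free energy (harmonic, 1 M) at ωB97M-V/def2-TZVP//B3LYP-D3(BJ)/def2-SVP in the gas phase. With the low modes treated on that same standard state, the board carries a barrier that comes to 18.6 kcal/mol above the separated molecules, in free energy (low modes after Grimme, 1 M) at ωB97M-V/def2-TZVP//B3LYP-D3(BJ)/def2-SVP in the gas phase.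

Where does the step lead? The path has a reaction energy that comes to -79.1 kcal/mol between the minima at the two ends of the path, in electronic energy at B3LYP-D3(BJ)/def2-SVP in the gas phase. The path shows a reaction energy that comes to -86.7 kcal/mol between the minima at the two ends of the path, in electronic energy at ωB97M-V/def2-TZVP//B3LYP-D3(BJ)/def2-SVP in the gas phase.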